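Start with the ring in which the bonds change: at the saddle point of `C1CC12[CH:6]=[CH:5][CH:3]=[CH:1]2.C1CC1[CH:8]=[S:4]>>C1CC1[C@H:8]1[C@H:6]2C3(CC3)[C@H:1]([CH:3]=[CH:5]2)[S:4]1` the reacting atoms C1, C3, C5, C6, C8 and S4 form a ring of six atoms, and the calculation has this transition state as exo. The step drawn here, read from left to right, is a hetero-Diels-Alder reaction of a diene with a thiocarbonyl compound.

Now read the structures. In the five-membered ring of the diene `[CH:5]1=[CH:6]C2([CH:1]=[CH:3]1)CC2`, C1 and C6 are the two ends of the diene, and both are bonded to the spiro carbon, which also belongs to a cyclopropane ring. The thiocarbonyl compound `[S:4]=[CH:8]C1CC1` carries a cyclopropyl group on C8, and its sulfur is S4. What has to change? Two bonds form, C6-C8 and C1-S4. C8-S4 drops to a single bond. C6-C5 and C3-C1 each drop to a single bond. C5-C3 rises to a double bond.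

You now have the whole change in view, and the next thing to ask about is its energy. Where do the geometries come from? The saddle point and the minima on both sides were optimised at B3LYP-D3(BJ)/def2-SVP, and every other level in this case is a single point on those geometries. What, then, is open? How high is the barrier at the geometry's own level? What does going to each other level do to that number? And what becomes of the reaction energy? What follows is electronic energy at B3LYP-D3(BJ)/def2-SVP in the gas phase, with each barrier counted from the separated molecules, wherever nothing else is named.

Take the shifts before the barriers themselves. What does the dispersion term do? At B3LYP-D3(BJ)/def2-SVP, in electronic energy, the D3(BJ) dispersion term lowers the barrier, counted from the separated molecules, by 11.0 kcal/mol. Now keep the functional and change the basis set. From B3LYP-D3(BJ)/def2-SVP to B3LYP-D3(BJ)/6-31G(d)//B3LYP-D3(BJ)/def2-SVP the barrier, counted from the separated molecules, moves by 0.3 kcal/mol: the two values count as about the same; both barriers are in electronic energy in the gas phase. Last comes the level that differs from the geometry's own in functional and in basis set. From B3LYP-D3(BJ)/def2-SVP to M06-2X/6-31G(d)//B3LYP-D3(BJ)/def2-SVP the barrier, counted from the separated molecules, rises by 2.7 kcal/mol; both barriers are in electronic energy in the gas phase.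

What are the barriers themselves, in the same order? The geometry's own level has a barrier that comes to 5.0 kcal/mol above the separated molecules, in electronic energy at B3LYP-D3(BJ)/def2-SVP in the gas phase. With the dispersion term left out, those same geometries carry a barrier that comes to 16.0 kcal/mol above the separated molecules, in electronic energy at B3LYP/def2-SVP//B3LYP-D3(BJ)/def2-SVP in the gas phase. On those geometries, the other basis set brings a barrier that comes to 5.3 kcal/mol above the separated molecules, in electronic energy at B3LYP-D3(BJ)/6-31G(d)//B3LYP-D3(BJ)/def2-SVP in the gas phase. The remaining level brings a barrier that comes to 7.7 kcal/mol above the separated molecules, in electronic energy at M06-2X/6-31G(d)//B3LYP-D3(BJ)/def2-SVP in the gas phase.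

Now the two ends of the path. What separates them? The geometry's own level has a reaction energy of -23.3 kcal/mol between the separate, relaxed molecules of the two sides, in electronic energy at B3LYP-D3(BJ)/def2-SVP in the gas phase. With the dispersion term left out, those same geometries carry a reaction energy of -12.9 kcal/mol between the separate, relaxed molecules of the two sides, in electronic energy at B3LYP/def2-SVP//B3LYP-D3(BJ)/def2-SVP in the gas phase. On those geometries, the other basis set brings a reaction energy of -22.0 kcal/mol between the separate, relaxed molecules of the two sides, in electronic energy at B3LYP-D3(BJ)/6-31G(d)//B3LYP-D3(BJ)/def2-SVP in the gas phase. The remaining level brings a reaction energy of -26.5 kcal/mol between the separate, relaxed molecules of the two sides, in electronic energy at M06-2X/6-31G(d)//B3LYP-D3(BJ)/def2-SVP in the gas phase.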